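Which bonds have to be made and broken, atom by atom, can be read from the labels of the reaction as drawn: `C[Si](C)(C)[C:6]1=[CH:5][CH:12]=[CH:9][CH2:11][CH2:10]1.[CH:1]#[CH:3]>>C[Si](C)(C)[c:6]1[cH:5][cH:12][cH:9][cH:11][cH:10]1.[CH2:1]=[CH2:3]`. The step drawn here, read from left to right, is a transfer of two hydrogens from a cyclohexadiene to an alkyne, drawn as one step. Two bonds break, C10-H10 and H11-C11, and two form, H11-C1 and H10-C3. The cyclohexadiene is a six-membered carbon ring with the double bonds C6-C5 and C12-C9, joined through the single bond C5-C12. Its two saturated ring atoms, C10 and C11, are neighbours, and each is a methylene carbon; H10 is one of the two hydrogens on C10, and H11 is one of the two on C11. C10 is bonded to C6, which bears the trimethylsilyl group, and C11 is bonded to C9. The alkyne is acetylene, with the triple bond C1-C3 and one hydrogen on each carbon. What is new on the product side is a benzene ring, with the trimethylsilyl group on C6 and one hydrogen each on C10 and C11, and a molecule of ethylene, in which C1 and C3 are joined by a double bond and each bears two hydrogens, the former H11 on C1 and the former H10 on C3. The class here is one where two molecules meet at the saddle point; the barriers stand above the separated molecules, and B3LYP-D3(BJ)/def2-SVP supplied energies, geometries and harmonic frequencies, for ideal gases at 298.15 K, 1 atm each. To the electronic barrier are added the changes in zero-point energy and thermal enthalpy and the entropy term, which is minus the temperature times the change in entropy. A barrier of 29.9 kcal/mol in free energy stands beside this step's electronic barrier of 22.3 kcal/mol: the correction is +7.6 kcal/mol. The entropy term alone comes to +11.1 kcal/mol: at the saddle point two molecules move as one unit, and free motion has turned into vibration. In the 46 steps counted for this class the median correction is +7.6 kcal/mol, four in five from +7.1 kcal/mol to +9.1 kcal/mol; this step's correction lies inside that range. With only the electronic barrier of a further step in hand: add 7.6 kcal/mol, keep 1.5 kcal/mol as margin; at least four of five counted steps lay inside. Checked on this step itself: 29.9 kcal/mol from the rule, 29.9 kcal/mol from the calculation, a distance of 0.0 kcal/mol, inside the margin. With the geometries unchanged, a better level, ωB97M-V/def2-TZVP, gives this step an electronic barrier of 33.4 kcal/mol.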